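Between `CS(=O)(=O)[N:4]=[N+:3]=[N-:2]` and `C[C:9](CC#N)=[CH2:6]` two bonds have to be made, one to N4 and one to N2, and the carbons on offer are C6 and C9. N4 carries the methylsulfonyl group, and N2 is the bare end of the nitrogen chain. C6 is the methylene end of the alkene, while C9 carries a methyl group and the cyanomethyl arm. C6-C9 drops to a single bond, and N4-N3 drops to a single bond as well. Nothing has to break outright: the three nitrogens stay linked in a row, N4 to N3 to N2, and the product is a ring of five atoms. The cyano group takes no part in the bonds drawn.

A chemist planning this addition asks one thing of such a drawing: which atom ends up joined to which. There are two answers. One is the substituted carbon at terminal nitrogen path, `CS(=O)(=O)[N:4]=[N+:3]=[N-:2].C[C:9](CC#N)=[CH2:6]>>CS(=O)(=O)[N:4]1[N:3]=[N:2][C@:9](C)(CC#N)[CH2:6]1`, where N4-C6 and N2-C9 form. The other is the substituted carbon at substituted nitrogen path, `CS(=O)(=O)[N:4]=[N+:3]=[N-:2].C[C:9](CC#N)=[CH2:6]>>CS(=O)(=O)[N:4]1[N:3]=[N:2][CH2:6][C@@:9]1(C)CC#N`, where N4-C9 and N2-C6 form. The names say where C9 goes: to N2 in the one ring, to N4 in the other. Both routes begin from one and the same pair of molecules and end in rings built from the same atoms, joined in another order.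

That leaves three open questions. How far have the two new bonds come at each transition state? How high is each barrier? Can the two paths be told apart at all?

Lengths tell how close the new partners have come, and bond orders tell how far each change has gone; by bond order is meant the Wiberg bond order in the IAO basis, at B3LYP-D3(BJ)/def2-SVP. Take the optimised transition state of the path that joins N2 to C9. N2-C9 at the transition state of the substituted carbon at terminal nitrogen path, 2.20 Å, is longer than N4-C6, 2.14 Å. As for progress, N4-C6 has made 33% of its change in bond order at the transition state of the substituted carbon at terminal nitrogen path, and N2-C9 has made 34% of its change in bond order.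

The rival transition state swaps the partners, with N4 bonding to C9 and N2 bonding to C6. N2-C6 at the transition state of the substituted carbon at substituted nitrogen path, 2.10 Å, is shorter than N4-C9, 2.25 Å. Its bond orders complete the account: N4-C9 has made 27% of its change in bond order at the transition state of the substituted carbon at substituted nitrogen path, and N2-C6 has made 38% of its change in bond order.

Where do these two structures sit on the road from the starting molecules to the ring? The transition state is early in both paths.

Now the height of the pass. Here the level is ωB97M-V/def2-TZVP//B3LYP-D3(BJ)/def2-SVP in the gas phase, energies are told in electronic energy and a barrier is measured from the separated molecules, save where something else is named. Each path has its barrier, and here the two stand side by side: the barrier in electronic energy above the separated molecules at ωB97M-V/def2-TZVP//B3LYP-D3(BJ)/def2-SVP in the gas phase on the substituted carbon at terminal nitrogen path, 19.3 kcal/mol, and that on the substituted carbon at substituted nitrogen path, 18.9 kcal/mol, are about the same. Put as one gap, the barrier in electronic energy above the separated molecules at ωB97M-V/def2-TZVP//B3LYP-D3(BJ)/def2-SVP in the gas phase of the substituted carbon at substituted nitrogen path and that of the substituted carbon at terminal nitrogen path lie 0.4 kcal/mol apart, which counts as about the same. Can one of the two be named from these figures? The substituted carbon at substituted nitrogen path and the substituted carbon at terminal nitrogen path lie too close to name a winner.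

Next come the two rings themselves, set against the starting pair: the reaction energy in electronic energy between the separate, relaxed molecules of the two sides at ωB97M-V/def2-TZVP//B3LYP-D3(BJ)/def2-SVP in the gas phase on the substituted carbon at terminal nitrogen path, -30.7 kcal/mol, and that on the substituted carbon at substituted nitrogen path, -30.7 kcal/mol, are about the same.

How far the gap hangs on the method is for the reader to see from one further pair of figures. One path has a barrier of 11.5 kcal/mol in electronic energy above the separated molecules at B3LYP-D3(BJ)/def2-SVP in the gas phase on the substituted carbon at terminal nitrogen path. The other shows a barrier of 10.5 kcal/mol in electronic energy above the separated molecules at B3LYP-D3(BJ)/def2-SVP in the gas phase on the substituted carbon at substituted nitrogen path.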